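`C/[N+:7]([CH2-:8])=[CH:4]/c1ccc([N+](=O)[O-])cc1.[CH:5]#[CH:2]`

Two bonds have to be made, C4-C5 and C8-C2, and no bond has to be broken. I write the step down: `C/[N+:7]([CH2-:8])=[CH:4]/c1ccc([N+](=O)[O-])cc1.[CH:5]#[CH:2]>>C[N:7]1[CH2:8][CH:2]=[CH:5][C@@H:4]1c1ccc([N+](=O)[O-])cc1`. I go through the left side atom by atom. N7 carries a methyl group and a formal positive charge. C8 is a methylene end with a formal negative charge, bonded to N7. C4 is the other carbon on N7. It bears one hydrogen and the nitrophenyl ring, and it is drawn double to N7. The partner has two carbons, C5 and C2, joined by a triple bond, each with one hydrogen. That settles the ends: C8 meets C2, and C4 meets C5. On the right side, C5-C2 is a double bond. C2 and C5 each keep their hydrogen, C8 keeps two and C4 keeps one. The methyl group stays on N7 and the nitrophenyl ring stays on C4. N7 stands neutral on the right side, with three single bonds: to the methyl carbon, to C8 and to C4. The formal charges of the left side are gone. C4 is a stereocentre on the right side, and the drawing gives it one configuration. The nitro group is drawn alike on both sides. The product has one new ring, and I count five atoms in it.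

The step drawn here, read from left to right, is a 1,3-dipolar cycloaddition of an azomethine ylide to an alkyne.

I fix my terms now. The level is B3LYP-D3(BJ)/def2-SVP in the gas phase and the energies are given in electronic energy, unless something else is named; a barrier is counted from the complex of the two partners. Bond orders are Wiberg bond orders in the IAO basis.

I walk the path from the reactant end. I keep my eye on two pairs of atoms, C4 with C5 and C8 with C2. Once 25% of the stretch of the path in which the bonds change lies behind, the electronic energy at B3LYP-D3(BJ)/def2-SVP in the gas phase has come to 5.4 kcal/mol above the complex of the two partners; C4-C5 measures 2.51 Å (bond order 0.19), C8-C2 measures 2.37 Å (0.24).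

Where does the transition state for making C4-C5 and C8-C2 lie? The transition state lies at 27% of the stretch of the path in which the bonds change.

How high is the barrier to making C4-C5 and C8-C2? The calculation finds a barrier of 5.4 kcal/mol at B3LYP-D3(BJ)/def2-SVP in the gas phase, in electronic energy, above the complex of the two partners. Beside it stands a barrier of 6.1 kcal/mol at ωB97M-V/def2-TZVP//B3LYP-D3(BJ)/def2-SVP in the gas phase, in electronic energy, above the complex of the two partners.

What share of their change in bond order have C4-C5 and C8-C2 made at the transition state? The two forming bonds have made 21% of their change in bond order at the transition state, on average: by that measure (under 40% early, over 60% late) it is early; where it lies on the way, in per cent of the stretch, is another measure.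

C4-C5 and C8-C2 belong to the same step. Along the path the bonds change in one stage.

I go on watching the two pairs, C4 with C5 and C8 with C2. Once 99% of the stretch of the path in which the bonds change lies behind, the electronic energy at B3LYP-D3(BJ)/def2-SVP in the gas phase has come to 60.9 kcal/mol below the complex of the two partners; C4-C5 measures 1.66 Å (bond order 0.92), C8-C2 measures 1.54 Å (0.99). The point at 99% of that stretch is not the path's end: its energy stands 13.6 kcal/mol above the minimum at the product end of the path. The calculation gives a reaction energy of -74.5 kcal/mol at B3LYP-D3(BJ)/def2-SVP in the gas phase, in electronic energy, between the minima at the two ends of the path.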